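`C/[N:4]=[CH:6]/[CH:3]=[C:8](/c1ccc(C(F)(F)F)cc1)[CH3:9]`

Which groups sit on the reacting atoms? N4 carries a methyl group. C9 is itself a methyl carbon, bonded to C8, and C8 also bears a phenyl ring with a trifluoromethyl group para to the point of attachment. The reaction as drawn is `C/[N:4]=[CH:6]/[CH:3]=[C:8](/c1ccc(C(F)(F)F)cc1)[CH3:9]>>C[NH:4]/[CH:6]=[CH:3]\[C:8](c1ccc(C(F)(F)F)cc1)=[CH2:9]`.

The step drawn here, read from left to right, is a [1,5] sigmatropic shift of hydrogen from a methyl group, cis to the imine carbon and facing the lone pair of nitrogen, to the nitrogen of a 1-azadiene, giving a dienamine.

What is the molecule on the left? The reactant, `C/[N:4]=[CH:6]/[CH:3]=[C:8](\[CH3:9])c1ccc(C(F)(F)F)cc1`, is a neutral open chain running N4, C6, C3, C8, C9. Its two double bonds are C6-N4 and C8-C3, joined through the single bond C3-C6. C6 and C3 each carry one hydrogen, and across C6-N4 the methyl group on N4 is drawn trans to C3.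

What is the molecule on the right? The product, `[CH2:9]=[C:8](/[CH:3]=[CH:6]\[NH:4]C)c1ccc(C(F)(F)F)cc1`, is also neutral and keeps the same chain of atoms. N4 now bears three single bonds: to its methyl group, to C6 and to the former H9. Across C3-C6, N4 and C8 are drawn cis. C9 is a methylene end with two hydrogens, where the reactant has three.

Which bonds to hydrogen change? H9 passes from C9 to N4: H9-C9 breaks and H9-N4 forms.

What happens to the bonds of the chain? C6-N4 drops to a single bond and C3-C6 rises to a double bond. C8-C3 drops to a single bond and C9-C8 rises to a double bond.

The two levels differ in how the energy is computed, not in the structures: the geometries are those of B3LYP-D3(BJ)/def2-SVP; a reaction energy is the difference between the reactant and the product, each at its lowest located minimum; the comparison is of electronic energies in the gas phase. This step's reaction energy reads 1.3 kcal/mol at M06-2X/def2-TZVP and 2.3 kcal/mol at ωB97M-V/def2-TZVP: the reaction energy shifts by +1.0 kcal/mol. Within the class, over 193 counted steps, the median shift is +1.1 kcal/mol, with eight of ten between +0.6 kcal/mol and +1.5 kcal/mol; this step is among those counted and lies inside that span. With a further step of this class in hand, its reaction energy at M06-2X/def2-TZVP plus 1.1 kcal/mol stands for the one at ωB97M-V/def2-TZVP, give or take 0.5 kcal/mol (how far that span reaches from its median); the margin tells how well the one level can stand in for the other in this class, not how accurate either is. On this step: 1.3 kcal/mol plus 1.1 kcal/mol gives 2.4 kcal/mol; at ωB97M-V/def2-TZVP the calculation gives 2.3 kcal/mol; the difference, 0.1 kcal/mol, is inside the margin; taken over unchanged, the value at M06-2X/def2-TZVP would lie 1.0 kcal/mol from the one at ωB97M-V/def2-TZVP.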